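How high is the barrier in this amide? I turn to the drawing. `[c:2]1([NH:6][C:8]([c:5]2[cH:3]c3c(C)nn(c3s2)CC(C)C)=[O:7])[cH:4]cc(C)cc1O` The moving part is C8-N6, the bond from the carbonyl carbon to the nitrogen. N6 carries H6 and the aryl ring through C2. C8 carries O7 and the fused ring system through C5. No bond forms or breaks: this is a rotation about the bond from carbon to nitrogen in an N-aryl amide. The aryl ring holds a hydroxyl group on the carbon beside C2 and a methyl group across the ring from C2. The fused system holds a sulfur atom, a methyl group and a branched butyl group. The origin of both geometries and energies is the neural network potential OrbMol v2. I read the forecast first.

The forecaster saw H6 on the carbonyl side at the start, with the aryl ring on N6 pointing toward the sulfur-bearing ring on C8, and took this as the less favoured amide form. The end, with C2 beside O7 and H6 opposite it, looked clearly lower, all the more as the crowding between the rings vanished and the ortho hydroxyl could donate a hydrogen bond to O7. For the barrier, the forecaster reasoned that rotation broke the overlap of the nitrogen lone pair with the carbonyl. That cost looked reduced here, as the aryl ring already shared the lone pair and the electron-rich fused ring donated into the carbonyl. Counting from the higher start, with some strain relieved on twisting, the forecaster put the barrier lower still. At the transition state the forecaster pictured a pyramidal nitrogen and a bond C8-N6 stretched by the loss of its partial double character.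

Now the numbers. The zero is the starting minimum, in gas-phase electronic energy, if nothing else is said. The calculation returns a barrier of 9.1 kcal/mol in electronic energy. The path was traced from one initial conformer. The forecast of 12.0 kcal/mol for the barrier in electronic energy ended up 2.9 kcal/mol too high. I also read 9.1 kcal/mol as the free energy of activation at 298 K (low modes treated after Grimme). I note a barrier of 12.8 kcal/mol in electronic energy for the way back. Counted from the start, the final form is 3.7 kcal/mol lower in electronic energy. In free energy at 298 K, end minus start is -3.6 kcal/mol. The forecast of -6.0 kcal/mol for end minus start in electronic energy ended up 2.3 kcal/mol too low. The potential stands in for ωB97M-V with def2-TZVPD.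

Then the geometry. I watch the atoms on N6 first. H6 and C2 trade places: H6 is on the side of O7 in the first minimum, C2 in the second minimum. In the first minimum the dihedral angle O7-C8-N6-H6 is about 10°, at the saddle point 68°, in the second minimum about 170°. The torsion angle O7-C8-N6-C2 reads -60° in the transition state, against about -165° in the first minimum and about 0° in the second minimum. At the saddle point both groups on N6 lean toward O7, one on each face of the carbonyl plane. I turn to the axis. In the first minimum C8-N6 is 1.37 Å, at the saddle point 1.44 Å, in the second minimum 1.36 Å. The forecast of 1.43 Å for the axis at the saddle point was 0.01 Å too short. The sum of the three bond angles at N6 reads about 340° in the transition state, against 360° in the first minimum and 360° in the second minimum. I follow the neighbouring bonds last. C2-N6 turns as well on the way. The twist about C2-N6 (zero when flat) moves from about 45° through about 35° at the transition state to about 10°. C8-C5 turns as well on the way. The tilt about C8-C5, counted from flat, goes from about 25° in the first minimum to about 5° at the transition state and to about 15° in the second minimum. A last note for my page. Only one of the two paths over the top was computed.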